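`CO/[CH:3]=[CH:8]/[CH2:9][B:4](Cl)Cl>>CO[C@@H:3]([CH:8]=[CH2:9])[B:4](Cl)Cl`

`N#CC/[CH:3]=[CH:8]/[CH2:9][B:4](Cl)Cl>>N#CC[C@H:3]([CH:8]=[CH2:9])[B:4](Cl)Cl`

The two reactions drawn here belong to one class: read from left to right, each is a 1,3-borotropic shift of an allylboron compound.

What stays the same in both: a three-carbon chain C3, C8, C9 with a double bond between C3 and C8, and on C9 a boron atom, B4, bearing two chlorines. Boron changes carbon: B4-C3 forms and B4-C9 breaks. C9-C8 rises to a double bond and C8-C3 drops to a single bond. The one group that changes sits on C3, the atom that takes up the boron. The methoxy member has a methoxy group there, attached through its oxygen; the cyanomethyl member has a cyanomethyl group there, attached through its methylene carbon. Each product is a terminal alkene: C8 and C9 make up a vinyl group, and C3 is now a stereocentre bearing hydrogen, the varied group, the vinyl group and the dichloroboryl group.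

The energies in both media rest on the geometries optimised in the gas phase; which barrier is the lower is said only for gaps over 1.0 kcal/mol; the kind of energy and the level stay the same throughout: electronic energy, at B3LYP-D3(BJ)/def2-SVP; either member's barrier starts from the reactant at its lowest located minimum.

For the methoxy member the barrier in the gas phase is 33.4 kcal/mol, for the cyanomethyl member it is 24.7 kcal/mol, a gap of 8.7 kcal/mol with the cyanomethyl member as the lower.

In a conductor-like polarizable continuum model of acetonitrile one finds a barrier of 30.5 kcal/mol for the methoxy member and of 22.1 kcal/mol for the cyanomethyl member; the cyanomethyl member's is the lower by 8.4 kcal/mol.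

From the gas phase to the conductor-like model of acetonitrile the methoxy member's barrier moves by -2.9 kcal/mol and the cyanomethyl member's by -2.6 kcal/mol; the gap between the two, counted as the cyanomethyl member's barrier less the methoxy member's, changes from -8.7 kcal/mol to -8.4 kcal/mol, by 0.3 kcal/mol.

Among 130 counted pairs that 95 reactions of the class form, the median size of a barrier's move is 2.6 kcal/mol, that of a gap's move 0.3 kcal/mol; 0.5 kcal/mol or less is the move of eight gaps in ten; the order that is called in the gas phase, in 88 pairs, stands in the conductor-like model of acetonitrile in 82, is turned round in none and is too close to call in 6; the count takes in this pair too.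

As for a further pair of this class, the gap in the gas phase stands for the gap in the conductor-like model of acetonitrile, give or take 0.5 kcal/mol in eight cases of ten; the barriers themselves move at least twice as far: 2.6 kcal/mol in the median against 0.3 kcal/mol; these numbers leave aside how near the continuum model comes to the truth.

With 0.3 kcal/mol, the move of this pair's gap lies within the allowance of 0.5 kcal/mol; and the order stands: the lower barrier is the cyanomethyl member's in the gas phase and in the conductor-like model of acetonitrile.

How often such an estimate holds was counted on some computed cases of the class; for further cases it may hold less often.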